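How high is the barrier of the step below at each of three levels of theory, and how far do these levels differ for this one saddle point?

The reactant `CO[CH2:9][C:4]1([N+:8](=[O:6])[O-:7])CCCCC1` has a six-membered carbon ring. Ring carbon C4 carries the nitro group, bonded through N8, with O6 and O7 on that nitrogen. Next to C4 stands C9, which bears the methoxy group, H9 and one further hydrogen. The step runs `CO[CH2:9][C:4]1([N+:8](=[O:6])[O-:7])CCCCC1>>CO[CH:9]=[C:4]1CCCCC1.[N:8](=[O:6])[OH:7]`. The products are `CO[CH:9]=[C:4]1CCCCC1`, where the methoxy group stays on C9, and `[O:6]=[N:8][OH:7]`, which holds N8, O6, O7 and H9. H9-C9 breaks and H9-O7 forms, C4-N8 breaks in the same step, and C9-C4 rises to a double bond. As drawn, from left to right, this step is a five-centre loss of nitrous acid from a nitroalkane.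

The saddle point and the minima on both sides were optimised at B3LYP-D3(BJ)/def2-SVP in the gas phase. M06-2X/6-311+G(d,p) and ωB97X-D/6-311+G(d,p) enter as single points on those geometries. What does going from the geometry's own level to each of the other two do to the barrier? How high does the barrier then stand at each level? How far apart in energy do the two ends of the path lie at each level?

In this answer, energies are given in electronic energy at B3LYP-D3(BJ)/def2-SVP in the gas phase and a barrier is counted from the minimum at the reactant end of the path, unless something else is named. Now the shifts, one level after the other. Set against B3LYP-D3(BJ)/def2-SVP, M06-2X/6-311+G(d,p)//B3LYP-D3(BJ)/def2-SVP raises the barrier, counted from the minimum at the reactant end of the path, by 5.1 kcal/mol; both barriers are in electronic energy in the gas phase. Next, set against B3LYP-D3(BJ)/def2-SVP, ωB97X-D/6-311+G(d,p)//B3LYP-D3(BJ)/def2-SVP raises the barrier, counted from the minimum at the reactant end of the path, by 3.4 kcal/mol; both barriers are in electronic energy in the gas phase.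

The barriers themselves come in the same order of levels, with the geometry's own level at the head. The barrier in electronic energy above the minimum at the reactant end of the path in the gas phase, always with the saddle point and the minima on both sides as optimised at B3LYP-D3(BJ)/def2-SVP, comes to 43.8 kcal/mol at B3LYP-D3(BJ)/def2-SVP, 48.9 kcal/mol at M06-2X/6-311+G(d,p) and 47.2 kcal/mol at ωB97X-D/6-311+G(d,p).

Last, the two ends of the path, with the levels in that order again. The step has a reaction energy of 14.8 kcal/mol at B3LYP-D3(BJ)/def2-SVP in the gas phase, in electronic energy, between the minima at the two ends of the path. Then comes a reaction energy of 14.4 kcal/mol at M06-2X/6-311+G(d,p)//B3LYP-D3(BJ)/def2-SVP in the gas phase, in electronic energy, between the minima at the two ends of the path, and then a reaction energy of 14.5 kcal/mol at ωB97X-D/6-311+G(d,p)//B3LYP-D3(BJ)/def2-SVP in the gas phase, in electronic energy, between the minima at the two ends of the path.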